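In `[Cl:7][C:3][Cl:9].COC(OC)[C:2]#[C:6]c1ccccc1>>COC(OC)[C:2]1=[C:6](c2ccccc2)[C@:3]1([Cl:7])[Cl:9]`, the bonds to be made are C3-C2 and C3-C6, and both of them start from the one carbon C3. Nothing in the drawing comes apart: every atom on the left stays bonded to the neighbours it has there. Also in play is C2-C6, a triple bond on the left and a double bond on the right.

The step drawn here, read from left to right, is an addition of a singlet carbene to an alkyne (a cyclopropene forms).

What are the two molecules that meet? The carbene `[Cl:7][C:3][Cl:9]` is a single carbon, C3, with two chlorine atoms, Cl7 and Cl9, and no other substituent. The alkyne `COC([C:2]#[C:6]c1ccccc1)OC` has C2 and C6 as the two ends of its triple bond.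

What sits on those two ends? C2 bears a dimethoxymethyl group: one carbon with a hydrogen and two methoxy groups on it, which places both oxygen atoms one carbon away from C2. C6 bears a phenyl ring, joined directly. The two ends of the alkyne therefore carry different groups, and neither end carries a hydrogen. None of the bonds inside the dimethoxymethyl group or the phenyl ring stands among those that change.

What comes out? The two reactants give the one product `COC(OC)[C:2]1=[C:6](c2ccccc2)[C:3]1([Cl:7])[Cl:9]`, and no atom is lost. Its three-membered ring consists of C2, C6 and C3. C3 now has four bonds, to C2, C6, Cl7 and Cl9, so it is the ring carbon with both chlorine atoms on it. Cl7-C3 and C3-Cl9 are drawn as single bonds on both sides of the arrow. C2-C6 is the double bond of the ring, with the dimethoxymethyl group still on C2 and the phenyl ring still on C6.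

How far have C3-C2 and C3-C6 come at the saddle point of this step?

Energies are electronic, at B3LYP-D3(BJ)/def2-SVP in the gas phase, counted from the complex of the two partners; how far a bond has come means the share made of its change in Wiberg bond order between the path's two ends. The step has a barrier of 3.1 kcal/mol and a reaction energy of -70.8 kcal/mol. At the saddle point C3-C2 measures 2.59 Å (bond order 0.20) and C3-C6 measures 2.27 Å (bond order 0.23).

There the two forming bonds have come 20% of their way on the mean; in its class, 45 steps computed alike, the median is 26% and eight of ten lie between 18% and 31%: this step lies inside that span. Of these steps the half with a reaction energy of -66.8 kcal/mol or under has its saddle points at a median of 26%, the other half at 24%: 2 points apart, the more downhill half the further along, but step by step the tie runs the other way (a correlation of +0.56 between reaction energy and progress): in this class the two halves do not part clearly; this step is of the more downhill half. Three classes, computed alike and ordered by their median reaction energies, each with that median and, behind it, the median of how far the bonds have come at its saddle points: this step's own class, 45 steps: -66.8 kcal/mol, 26%; 657 steps of the kind a 1,3-dipolar cycloaddition of a diazo compound to an alkene: -23.3 kcal/mol, 34%; 42 steps of the kind a Chugaev elimination: +2.6 kcal/mol, 45%. Within 8 points of the median of this step's class: there lie eight of ten or more of its steps, and so much a next step of the class has to allow for. At the more reliable ωB97M-V/def2-TZVP the median reaction energy for the 1,3-dipolar cycloaddition of a diazo compound to an alkene would be about -31 kcal/mol in place of -23.3 kcal/mol.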